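`CC(C)/[CH:8]=[S+:2]/[O-:3].O=C[CH:5]=[CH2:9]>>CC(C)[C@H:8]1[S:2][O:3][C@H:5](C=O)[CH2:9]1`

`CC(C)/[CH:8]=[S+:2]/[O-:3].O=C(C(F)(F)F)[CH:5]=[CH2:9]>>CC(C)[C@@H:8]1[S:2][O:3][C@@H:5](C(=O)C(F)(F)F)[CH2:9]1`

Read from left to right, both reactions drawn here are of one class: each is a 1,3-dipolar cycloaddition of a sulfine (a thiocarbonyl oxide) to an alkene.

The formyl member and the trifluoroacetyl member start from the same dipole, a sulfine. In it, C8 carries a hydrogen and an isopropyl group and is double-bonded to S2, the middle atom, which bears the positive formal charge; O3, bonded to S2, bears the negative one. The alkene unit also has the same skeleton in both: a terminal methylene carbon, C9, double-bonded to C5, which carries one hydrogen and an acyl group. In the formyl member the alkene is propenal, with a formyl group on C5; in the trifluoroacetyl member it is a vinyl ketone, with a trifluoroacetyl group on C5. This group is the one change between the two: the carbonyl carbon attached to C5 bears a hydrogen in the formyl member and a trifluoromethyl group in the trifluoroacetyl member. It sits directly on C5, an atom that gains a bond. Two bonds form in each reaction: C8-C9 joins the sulfine carbon to the methylene end, and O3-C5 joins the sulfine oxygen to the substituted alkene carbon. In the same step C8-S2 drops to a single bond, and so does C9-C5. Each product is an uncharged ring of five atoms, running S2, O3, C5, C9, C8 and back to S2.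

The kind of energy and the medium stay the same throughout: electronic energy, in the gas phase; gaps of 1.0 kcal/mol or less are left uncalled; the two barriers have the same kind of zero: the separated molecules; one set of geometries, from B3LYP-D3(BJ)/def2-SVP, serves both levels.

The formyl member's barrier stands at 13.1 kcal/mol and the trifluoroacetyl member's at 11.3 kcal/mol at B3LYP/def2-SVP: the two lie 1.8 kcal/mol apart, and the trifluoroacetyl member has the lower barrier.

At B3LYP-D3(BJ)/def2-SVP, the formyl member has a barrier of 4.6 kcal/mol and the trifluoroacetyl member one of 2.5 kcal/mol; the trifluoroacetyl member's is the lower by 2.1 kcal/mol.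

The barriers move by -8.5 kcal/mol for the formyl member and by -8.8 kcal/mol for the trifluoroacetyl member between B3LYP/def2-SVP and B3LYP-D3(BJ)/def2-SVP; taken as the trifluoroacetyl member's barrier less the formyl member's, the gap is -1.8 kcal/mol at B3LYP/def2-SVP and -2.1 kcal/mol at B3LYP-D3(BJ)/def2-SVP, a move of 0.3 kcal/mol.

Taking the counted pairs of the class together, 436 pairs of 356 reactions, a single barrier moves by a median of 10.2 kcal/mol, the gap of a pair by a median of 0.6 kcal/mol, signs left aside; eight of ten gaps stay within 1.1 kcal/mol; 280 of the pairs have a gap that is called at B3LYP/def2-SVP: at B3LYP-D3(BJ)/def2-SVP the order is kept in 250 of these, turned round in none and too close to call in 30; this pair is one of those counted.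

If a further pair of this class is in question, what the gap is at B3LYP/def2-SVP serves as the estimate at B3LYP-D3(BJ)/def2-SVP, and eight of ten stay within 1.1 kcal/mol of that; a barrier by itself moves by 10.2 kcal/mol in the median, at least twice as far as a gap (0.6 kcal/mol); none of these numbers says how accurate either level is.

The gap of this pair moves by 0.3 kcal/mol, which lies within the 1.1 kcal/mol that covers eight cases of ten; the order of the two holds, with the trifluoroacetyl member the lower at B3LYP/def2-SVP as at B3LYP-D3(BJ)/def2-SVP.

How often such an estimate holds was counted on some computed cases of the class; for further cases it may hold less often.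

The def2-SVP basis is too small for the bonds of oxidised sulfur. The barriers are better taken from ωB97M-V/def2-TZVP, which on the same geometries gives 16.9 kcal/mol for the formyl member and 15.0 kcal/mol for the trifluoroacetyl member.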